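A synthetic chemist handed this problem gets what the forecaster got: the drawn structures, the list of bonds that change, the level, the medium and what was being asked. No energy, length or bond order from the calculation was in view.

The step as drawn runs `CC(=O)Oc1cc(C)c[n:3]c1.C[C:8](=[O:9])[O:5][OH:7]>>CC(=O)Oc1cc(C)c[n+:3]([O-:7])c1.C[C:8]([OH:9])=[O:5]`. As drawn, from left to right, this step is an oxidation of a pyridine at nitrogen to its N-oxide by a peracid. Partner A is `CC(=O)Oc1c[n:3]cc(C)c1`, which bears N3, and partner B is `C[C:8](=[O:9])[O:5][OH:7]`, which bears H7, O5, O7, C8 and O9.

Read the drawing first. Partner A is a six-membered ring with N3 as its only ring nitrogen, and N3 bears no substituent. The methyl group and the acetoxy group both sit meta to N3, so the two carbons next to N3 carry only hydrogen. Partner B is a short chain: C8 carries a methyl group and the carbonyl oxygen O9, C8 is joined to O5, O5 is joined to O7, and H7 sits on O7 at the far end. The drawing fixes the bookkeeping. N3-O7 forms, O7-O5 breaks, O7-H7 breaks and H7-O9 forms. In the acetic acid that leaves, O5-C8 rises to a double bond and C8-O9 drops to a single bond.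

The forecaster pictured the ring nitrogen attacking O7 as the peroxide bond opens and H7 crosses to O9. It reasoned that the methyl group would help the nitrogen mildly and that the acetoxy group would hurt it slightly. The forecaster judged that the ring should behave close to plain pyridine or a little less nucleophilic. With neither group next to the nitrogen, nothing should get in the way of the approaching oxygen. The forecaster reasoned that a weak peroxide bond and a proton shift built into the transition state should keep the barrier from the complex down. At the transition state it expected a nitrogen-oxygen bond that is only partly formed. It also expected the proton to be still closer to O7 than to O9. The forecaster concluded that the transition state should lie early because the peroxide bond should break readily once the nitrogen begins to bond.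

Now the calculation, one question at a time. Unless the sentence names something else, read every energy as electronic energy at ωB97M-V/def2-TZVP on geometries from B3LYP-D3(BJ)/def2-SVP in the gas phase and every barrier as measured from the complex of the two partners.

Start with the frontier orbitals. Partner A has the HOMO of partner A at -6.8 eV at B3LYP-D3(BJ)/def2-SVP and the LUMO of partner A at -1.0 eV at B3LYP-D3(BJ)/def2-SVP. Partner B has the HOMO of partner B at -7.8 eV at B3LYP-D3(BJ)/def2-SVP and the LUMO of partner B at -0.4 eV at B3LYP-D3(BJ)/def2-SVP. The gap from the HOMO of partner B to the LUMO of partner A at B3LYP-D3(BJ)/def2-SVP, 6.8 eV, is larger than the gap from the HOMO of partner A to the LUMO of partner B at B3LYP-D3(BJ)/def2-SVP, 6.4 eV.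

What does the whole step give back? For the step from end to end the calculation gives a reaction energy that comes to -26.5 kcal/mol between the minima at the two ends of the path, in electronic energy at ωB97M-V/def2-TZVP//B3LYP-D3(BJ)/def2-SVP in the gas phase. The path has a single stage.

How high is the step? A first answer is a barrier that comes to 25.9 kcal/mol above the complex of the two partners, in electronic energy at B3LYP-D3(BJ)/def2-SVP in the gas phase.

What does it cost to bend the two molecules into the shape of the saddle point, and what comes back once they touch? The 1.3 kcal/mol of electronic energy to distort partner A, the 32.7 kcal/mol of electronic energy to distort partner B and the electronic interaction energy of -21.6 kcal/mol between them add up to the barrier of 12.4 kcal/mol in electronic energy above the separated molecules at B3LYP-D3(BJ)/def2-SVP in the gas phase. One caution: in a basis of this size each partner borrows the other's basis functions once the two are close, which lowers the complex and the transition state by a few kcal/mol against the separated molecules (basis-set superposition).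

A solvent around the saddle point is the next item on a chemist's list, and two continuum media are available for each of two solvents. The barrier, counted from the separated molecules, falls by 1.7 kcal/mol on the way from the gas phase into the SMD (solvation model based on density) continuum model of toluene, at B3LYP-D3(BJ)/def2-SVP, in electronic energy. The barrier, counted from the separated molecules, falls by 3.0 kcal/mol on the way from the gas phase into the SMD (solvation model based on density) continuum model of acetonitrile, at B3LYP-D3(BJ)/def2-SVP, in electronic energy.

Back to the height of the step from the complex of the two partners, on the same structures. One reading is a barrier that comes to 24.1 kcal/mol above the complex of the two partners, in electronic energy at B3LYP-D3(BJ)/6-31G(d)//B3LYP-D3(BJ)/def2-SVP in the gas phase. Another is a barrier that comes to 34.9 kcal/mol above the complex of the two partners, in electronic energy at M06-2X/6-311+G(d,p)//B3LYP-D3(BJ)/def2-SVP in the gas phase. A third is a barrier that comes to 31.1 kcal/mol above the complex of the two partners, in electronic energy at ωB97X-D/def2-TZVP//B3LYP-D3(BJ)/def2-SVP in the gas phase. The reference reading is a barrier that comes to 31.5 kcal/mol above the complex of the two partners, in electronic energy at ωB97M-V/def2-TZVP//B3LYP-D3(BJ)/def2-SVP in the gas phase. The blind forecast of 16.0 kcal/mol for the barrier in electronic energy above the complex of the two partners at ωB97M-V/def2-TZVP//B3LYP-D3(BJ)/def2-SVP in the gas phase turned out 15.5 kcal/mol too low.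

Next comes the geometry of the saddle point, bond by bond. The finished N-oxide gives the reference, N3-O7 measuring 1.29 Å at the product end of the path, and the optimised saddle point has N3-O7 measuring 1.81 Å at the transition state. The forecast of 1.95 Å for N3-O7 turned out 0.14 Å too long, which counts as a hit.

The proton comes next. Its final place on the acid gives H7-O9 measuring 1.01 Å at the product end of the path. The saddle point has O7-H7 measuring 1.02 Å at the transition state and H7-O9 measuring 1.59 Å. The forecast of 1.35 Å for H7-O9 turned out 0.24 Å too short.

The peroxide link starts with O7-O5 measuring 1.43 Å at the reactant end of the path and reaches O7-O5 measuring 1.89 Å at the transition state.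

Bond orders are Wiberg bond orders in the IAO basis, at B3LYP-D3(BJ)/def2-SVP. The saddle point carries a bond order of 0.49 for N3-O7 at the transition state and a bond order of 0.45 for O7-O5. The bond order of O7-H7 at the transition state, 0.69, is larger than that of O7-O5, 0.45. The carboxyl end of the acid shows a bond order of 1.38 for O5-C8 at the transition state and a bond order of 1.53 for C8-O9.

How far has each bond come? N3-O7 stands at 38% of its change in bond order, and H7-O9 stands at 25% of its change in bond order. For the two bonds that break, O7-H7 stands at 2% of its change in bond order, and O7-O5 stands at 54% of its change in bond order. On average the four forming and breaking bonds stand at 30% of their change in bond order, with a synchronicity of 0.64 at the transition state. As for where the saddle point lies on the path, the blind forecast that the transition state would be early holds: the transition state is early.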